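`C[N-:8][N+:6]#[C:4]C(F)(F)F.FC(F)(F)Oc1ccc([C:3]#[N:7])cc1`

A trifluoromethyl group sits on C4 and a methyl group on N8 of the nitrile imine `C[N-:8][N+:6]#[C:4]C(F)(F)F`, a chain that runs from N8, with its formal negative charge, through N6, with its formal positive charge, to C4, which is joined to N6 by a triple bond. The second reactant, `FC(F)(F)Oc1ccc([C:3]#[N:7])cc1`, carries its cyano group, C3 triple-bonded to N7, on a benzene ring, and a trifluoromethoxy group stands para to C3 on that ring. The product drawn from these two molecules is `C[n:8]1[n:6][c:4](C(F)(F)F)[n:7][c:3]1-c1ccc(OC(F)(F)F)cc1`. As drawn, from left to right, this step is a 1,3-dipolar cycloaddition of a nitrile imine to a cyano group. Two bonds are new on the product side. C4-N7 forms between the carbon that bears the trifluoromethyl group and the nitrogen of the cyano group, and N8-C3 forms between the nitrogen that bears the methyl group and the carbon of the cyano group. The triple bonds C4-N6 and N7-C3 are gone as triple bonds, while each pair of atoms remains joined as neighbours in the new ring. The new ring is a neutral triazole of five atoms, three of them nitrogen. The formal charges of N8 and N6 are gone. N7 has C3 and C4 as its ring neighbours, N6 has N8 and C4, and neither of these two nitrogens carries a substituent. The geometries come from B3LYP-D3(BJ)/def2-SVP and stay the same at both levels; the comparison is of electronic energies in the gas phase; reaction energies are differences between the separate, relaxed molecules of the two sides. The reaction energy of this step is -86.1 kcal/mol at M06-2X/def2-TZVP, -88.6 kcal/mol at ωB97M-V/def2-TZVP; that is a shift of -2.5 kcal/mol. Among the 76 steps counted for this class, the median shift is -2.8 kcal/mol and eight of ten fall between -3.8 kcal/mol and -1.9 kcal/mol; this step, one of those counted, lies inside that span. For a further step in this class, take 2.8 kcal/mol off its reaction energy at M06-2X/def2-TZVP to estimate the one at ωB97M-V/def2-TZVP, usually to within 1.0 kcal/mol (how far that span reaches from its median); such a margin covers the move from one level to the other and says nothing of the error left at the second. Applied to this step, the rule turns -86.1 kcal/mol into -88.9 kcal/mol (less 2.8 kcal/mol); at ωB97M-V/def2-TZVP the calculation gives -88.6 kcal/mol, 0.3 kcal/mol away, inside the margin; taken over unchanged, the value at M06-2X/def2-TZVP would lie 2.5 kcal/mol from the one at ωB97M-V/def2-TZVP.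

How often such an estimate holds was counted on some computed cases of the class; for further cases it may hold less often.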